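In `C/[N+:4]([CH2-:9])=[CH:8]\C.C[C:2]#[C:3]C1OCCO1>>C[N:4]1[CH2:9][C:2](C)=[C:3](C2OCCO2)[C@@H:8]1C` the bonds to be made are C8-C3 and C9-C2, and nothing is drawn as breaking. C8-N4 drops to a single bond and C3-C2 drops to a double bond. C3 carries the five-membered ring with two oxygens and C2 a methyl group. C8 and N4 each carry a methyl group too, and C9 is the methylene end. In the product N4, C9, C2, C3 and C8 make a ring of five atoms. The step drawn here, read from left to right, is a 1,3-dipolar cycloaddition of an azomethine ylide to an alkyne.

How high is the saddle point on the way there? And does that height stay put when the kind of energy or the method changes? What follows is electronic energy at ωB97M-V/def2-TZVP on geometries from B3LYP-D3(BJ)/def2-SVP in the gas phase, with each barrier counted from the complex of the two partners, wherever nothing else is named. The saddle point itself stands at a barrier of 2.1 kcal/mol at ωB97M-V/def2-TZVP//B3LYP-D3(BJ)/def2-SVP in the gas phase, in electronic energy, above the complex of the two partners.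

Start with the bare electronic energy and work along the kinds a chemist meets. Zero-point energy comes first, and the saddle point then has a barrier of 2.7 kcal/mol at ωB97M-V/def2-TZVP//B3LYP-D3(BJ)/def2-SVP in the gas phase, in electronic energy with zero-point energy, above the complex of the two partners. For the level that made the geometries, going from electronic energy to electronic energy with zero-point energy at B3LYP-D3(BJ)/def2-SVP in the gas phase moves the barrier, counted from the complex of the two partners, by 0.6 kcal/mol: the two values count as about the same. Enthalpy is next, with a barrier of 1.7 kcal/mol at ωB97M-V/def2-TZVP//B3LYP-D3(BJ)/def2-SVP in the gas phase, in enthalpy, above the complex of the two partners. For that same geometry level, going from electronic energy to enthalpy at B3LYP-D3(BJ)/def2-SVP in the gas phase moves the barrier, counted from the complex of the two partners, by 0.4 kcal/mol: the two values count as about the same.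

Free energy is the kind most of us reach for when planning a reaction. Here the saddle point has a barrier of 5.0 kcal/mol at ωB97M-V/def2-TZVP//B3LYP-D3(BJ)/def2-SVP in the gas phase, in free energy (harmonic, 1 atm), above the complex of the two partners. On the geometry level, going from electronic energy to free energy (harmonic, 1 atm) at B3LYP-D3(BJ)/def2-SVP in the gas phase raises the barrier, counted from the complex of the two partners, by 2.9 kcal/mol.

The treatment of low modes after Grimme places each vibration's entropy between that of a harmonic oscillator and that of a free rotor, nearer the rotor the softer the vibration, while zero-point energy and enthalpy stay harmonic. Treated that way, the step has a barrier of 4.1 kcal/mol at ωB97M-V/def2-TZVP//B3LYP-D3(BJ)/def2-SVP in the gas phase, in free energy (low modes after Grimme, 1 atm), above the complex of the two partners. On the geometry level, going from electronic energy to free energy (low modes after Grimme, 1 atm) at B3LYP-D3(BJ)/def2-SVP in the gas phase raises the barrier, counted from the complex of the two partners, by 2.0 kcal/mol. The standard state is the last switch: the saddle point has a barrier of 5.0 kcal/mol at ωB97M-V/def2-TZVP//B3LYP-D3(BJ)/def2-SVP in the gas phase, in free energy (harmonic, 1 M), above the complex of the two partners, and also a barrier of 4.1 kcal/mol at ωB97M-V/def2-TZVP//B3LYP-D3(BJ)/def2-SVP in the gas phase, in free energy (low modes after Grimme, 1 M), above the complex of the two partners.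

Now keep the structures and change the method. On the geometries optimised at B3LYP-D3(BJ)/def2-SVP, the saddle point's and those of the minima on both sides, the barrier in electronic energy above the complex of the two partners in the gas phase comes to 1.1 kcal/mol at B3LYP-D3(BJ)/def2-SVP, 0.3 kcal/mol at PBE0-D3(BJ)/def2-SVP, 1.0 kcal/mol at PBE0-D3(BJ)/def2-TZVP and 2.1 kcal/mol at ωB97M-V/def2-TZVP. Taking one pairing, from B3LYP-D3(BJ)/def2-SVP to PBE0-D3(BJ)/def2-SVP//B3LYP-D3(BJ)/def2-SVP the barrier, counted from the complex of the two partners, moves by 0.8 kcal/mol: the two values count as about the same; both barriers are in electronic energy in the gas phase. For the other pairing, from B3LYP-D3(BJ)/def2-SVP to PBE0-D3(BJ)/def2-TZVP//B3LYP-D3(BJ)/def2-SVP the barrier, counted from the complex of the two partners, moves by 0.1 kcal/mol: the two values count as about the same; both barriers are in electronic energy in the gas phase.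

Where does the step lead? The step shows a -78.3 kcal/mol reaction energy at B3LYP-D3(BJ)/def2-SVP in the gas phase, in electronic energy, between the minima at the two ends of the path. It also shows a -83.3 kcal/mol reaction energy at ωB97M-V/def2-TZVP//B3LYP-D3(BJ)/def2-SVP in the gas phase, in electronic energy, between the minima at the two ends of the path.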